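The forecaster could see the drawn structures and the list of bonds that change, and it could see no number from the calculation. The reaction as drawn is `Clc1ccc([C:1]#[N+:4][S-:6])cc1.C[C:3]#[C:5]C(F)F>>C[c:3]1[c:1](-c2ccc(Cl)cc2)[n:4][s:6][c:5]1C(F)F`.

As drawn, from left to right, this step is a 1,3-dipolar cycloaddition of a nitrile sulfide to an alkyne.

Partner A is `[S-:6][N+:4]#[C:1]c1ccc(Cl)cc1`, which bears C1, N4 and S6, and partner B is `C[C:3]#[C:5]C(F)F`, which bears C3 and C5. In partner A, N4 stands between C1 and S6, and C1 carries the chlorophenyl ring. In partner B, C3 carries a methyl group and C5 a difluoromethyl group. Two bonds form, C1-C3 and S6-C5. S6 stays bonded to N4 on both sides of the arrow. The product is drawn with a five-membered ring.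

What would someone with only these drawings say about the barrier? The forecaster reasoned that a fragile dipole of high energy should face alkynes across small frontier gaps. It reasoned that the alkyne was only weakly polarized. It thought that the chlorophenyl group would lower the dipole's empty level a little. The forecaster judged that no group on either partner would be a strong activator. The forecaster inferred one figure for the barrier from these points.

And the lengths of the two new bonds at the saddle point? The forecaster reasoned that C1-C3 should be the shorter contact because it joins two small atoms. The forecaster argued that S6-C5 should be inherently long because the diffuse orbitals of sulfur would allow bonding at greater separation.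

Where on the path should the saddle point lie? The forecaster expected an early transition state because it judged the reaction strongly exothermic.

Now the energies. Unless something else is named, an energy here is an electronic energy at ωB97M-V/def2-TZVP on geometries from B3LYP-D3(BJ)/def2-SVP in the gas phase, and a barrier is counted from the complex of the two partners. Between the two ends of the path the calculation gives a -77.3 kcal/mol reaction energy in electronic energy between the minima at the two ends of the path at ωB97M-V/def2-TZVP//B3LYP-D3(BJ)/def2-SVP in the gas phase. The path runs in one stage. The climb to the saddle point comes out as a 19.1 kcal/mol barrier in electronic energy above the complex of the two partners at ωB97M-V/def2-TZVP//B3LYP-D3(BJ)/def2-SVP in the gas phase. The blind forecast of 16.0 kcal/mol for the barrier in electronic energy above the complex of the two partners at ωB97M-V/def2-TZVP//B3LYP-D3(BJ)/def2-SVP in the gas phase lies 3.1 kcal/mol under the calculated value.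

Which frontier orbitals face each other across the two partners? Partner A brings the HOMO of partner A at -5.8 eV at B3LYP-D3(BJ)/def2-SVP and the LUMO of partner A at -2.1 eV at B3LYP-D3(BJ)/def2-SVP. Partner B brings the HOMO of partner B at -7.8 eV at B3LYP-D3(BJ)/def2-SVP and the LUMO of partner B at 0.2 eV at B3LYP-D3(BJ)/def2-SVP. The gap from the HOMO of partner B to the LUMO of partner A at B3LYP-D3(BJ)/def2-SVP, 5.7 eV, is smaller than the gap from the HOMO of partner A to the LUMO of partner B at B3LYP-D3(BJ)/def2-SVP, 6.1 eV.

What does the saddle point look like? The optimised structure has a C1-C3 distance of 2.37 Å at the transition state. The forecast of 2.25 Å for C1-C3 is 0.12 Å shorter than the calculated value and counts as a hit. This bond ends the path with a C1-C3 distance of 1.45 Å at the product end of the path. The second new bond shows an S6-C5 distance of 2.63 Å at the transition state. The forecast of 2.45 Å for S6-C5 is 0.18 Å shorter than the calculated value. Its final value is an S6-C5 distance of 1.73 Å at the product end of the path. The motion across the saddle point has a single imaginary frequency of 346i cm-1. C1-C3 makes up 78% of the stretching of the two forming bonds in the imaginary mode, and S6-C5 makes up 22% of the stretching of the two forming bonds in the imaginary mode.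

How far have electrons and bonds moved by then? The charges are IAO charges and the bond orders are of Wiberg's kind, in the IAO basis, at B3LYP-D3(BJ)/def2-SVP. S6 goes from -0.10 e on S6 at the reactant end of the path to 0.07 e on S6 at the transition state. C3 goes from 0.01 e on C3 at the reactant end of the path to -0.04 e on C3 at the transition state. For the new bonds, the bond order of C1-C3 at the transition state, 0.21, and that of S6-C5, 0.24, are about the same. Two further bonds show a bond order of 2.18 for C1-N4 at the transition state and a bond order of 2.52 for C3-C5. C1-C3 has covered 17% of the way to its product bond order, and S6-C5 has covered 20% of the way to its product bond order. On average the two forming bonds stand at 19% of their change in bond order. S6-C5 and C1-C3 are about equally far along at the transition state. As to the place of the saddle point along the path, the blind forecast that the transition state would be early holds: the transition state is early.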